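The groups around the reacting atoms can be read directly from the step as drawn, `C[Si](C)(C)C[C:7]1=[CH:4][O:6][C@@H:9]1C>>C[Si](C)(C)C/[C:7](=[CH:9]\C)[CH:4]=[O:6]`.

As drawn, from left to right, this step is a four-electron ring opening of a 2H-oxete.

The reactant, `C[C@H:9]1[O:6][CH:4]=[C:7]1C[Si](C)(C)C`, contains a four-membered ring of one oxygen and three carbons, in the sequence C7, C4, O6, C9. C7 and C4 are joined by the ring's double bond. C4 bears one hydrogen and is bonded to O6. C9 is the saturated ring carbon: it is bonded to O6 and C7, bears one hydrogen and a methyl group, and is a stereocentre. C7 bears no hydrogen, and its substituent outside the ring is a trimethylsilylmethyl group. The silicon is attached to the methylene carbon of that group and to no ring atom, so one carbon separates it from C7.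

One bond breaks, O6-C9, and that opens the ring. The three remaining ring bonds stay in place and change order: O6-C4 rises to a double bond, C7-C9 rises to a double bond, and C4-C7 drops to a single bond. No hydrogen moves, no bond to the methyl group or the trimethylsilylmethyl group changes, and the step is an isomerisation.

The product, `C/[CH:9]=[C:7](/[CH:4]=[O:6])C[Si](C)(C)C`, is an open-chain aldehyde. C4 is now the aldehyde carbon, and C7 bears the formyl group, the trimethylsilylmethyl group and a double bond to C9. C9 keeps its hydrogen and methyl group and is no longer a stereocentre. As drawn, the methyl group on C9 lies on the same side of the new double bond as the trimethylsilylmethyl group on C7.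

On geometries from B3LYP-D3(BJ)/def2-SVP throughout: electronic energies in the gas phase, with barriers from the reactant at its lowest located minimum. The barrier of this step: 25.0 kcal/mol at B3LYP-D3(BJ)/def2-SVP; 23.4 kcal/mol at B3LYP-D3(BJ)/def2-TZVP; the move, -1.6 kcal/mol. For that change the class's median is -1.8 kcal/mol over 206 steps computed alike; eight of ten lie between -2.4 kcal/mol and -1.3 kcal/mol; this step lies inside that span. What to allow for on a next step of this class computed alike: 0.6 kcal/mol around the barrier at B3LYP-D3(BJ)/def2-SVP with the class's median added, as in eight of ten or more of these steps. Held against this step: the sum, 23.2 kcal/mol, lies 0.2 kcal/mol from the barrier at B3LYP-D3(BJ)/def2-TZVP, 23.4 kcal/mol: inside the allowance.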